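Student: Which bonds change in `C=[C:2](C)[CH:7](N)[NH2:4].[H]/[N:8]=[N:5]\N>>C=[C:2](C)[N:5](N)[NH2:8].[H]/[N:4]=[CH:7]\N`, and how high is the barrier at each level of theory?

Tutor: Start with the bonds. Two new bonds have to be made, N8-H4 and N5-C2, and two have to break, H4-N4 and C2-C7. Read that as two transfers. The hydrogen H4 leaves N4 and ends up on N8. The carbon C2, which carries the methylene end and the methyl group, leaves C7 and ends up on N5. Two other bonds change their order: C7-N4 rises to a double bond, and N5-N8 drops to a single bond. The amino group on C7 and the amino group on N5 stay where they are, so each of those atoms keeps that neighbour on the product side. At the saddle point the reacting atoms form a ring of six atoms: H4, N4, C7, C2, N5 and N8.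

That saddle point and the minima on both sides were optimised at B3LYP-D3(BJ)/def2-SVP, in the gas phase. Every other level here is a single point on those optimised structures. Three things are open. How high does the saddle point stand above the starting molecules? What energy separates the two sides of the reaction? And how far do these numbers differ from one level to the next?

Barriers are counted from the separated molecules; unless something else is named they are given in electronic energy, in the gas phase, at B3LYP-D3(BJ)/def2-SVP. On that footing the step has a 56.0 kcal/mol barrier in electronic energy above the separated molecules at B3LYP-D3(BJ)/def2-SVP in the gas phase. Between its two sides the calculation finds a -2.4 kcal/mol reaction energy in electronic energy between the separate, relaxed molecules of the two sides at B3LYP-D3(BJ)/def2-SVP in the gas phase.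

Now take the next level, B3LYP/def2-SVP. The step there has a 62.6 kcal/mol barrier in electronic energy above the separated molecules at B3LYP/def2-SVP//B3LYP-D3(BJ)/def2-SVP in the gas phase. Its two sides come out with a -2.9 kcal/mol reaction energy in electronic energy between the separate, relaxed molecules of the two sides at B3LYP/def2-SVP//B3LYP-D3(BJ)/def2-SVP in the gas phase. Going from B3LYP-D3(BJ)/def2-SVP to B3LYP/def2-SVP//B3LYP-D3(BJ)/def2-SVP, in electronic energy in the gas phase, raises the barrier, counted from the separated molecules, by 6.6 kcal/mol.

One level remains, again a single point on the same geometries. For the barrier, the calculation yields a 69.1 kcal/mol barrier in electronic energy above the separated molecules at M06-2X/def2-TZVP//B3LYP-D3(BJ)/def2-SVP in the gas phase. The two sides of the reaction come out with a -1.7 kcal/mol reaction energy in electronic energy between the separate, relaxed molecules of the two sides at M06-2X/def2-TZVP//B3LYP-D3(BJ)/def2-SVP in the gas phase. Going from B3LYP-D3(BJ)/def2-SVP to M06-2X/def2-TZVP//B3LYP-D3(BJ)/def2-SVP, in electronic energy in the gas phase, raises the barrier, counted from the separated molecules, by 13.1 kcal/mol.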